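The reaction as drawn is `C[CH:6]=[N+:8]=[N-:7].CO[C:9](C)=[CH2:2]>>CO[C@:9]1(C)[N:7]=[N:8][C@H:6](C)[CH2:2]1`. On the left, C6 carries a methyl group and a hydrogen and is joined to N8, the middle nitrogen, which in turn is joined to the terminal nitrogen N7. N8 bears the formal positive charge and N7 the formal negative one. In the other molecule, C9 carries a methoxy group and a methyl group, while its double-bond partner C2 is a bare methylene end.

As drawn, from left to right, this step is a 1,3-dipolar cycloaddition of a diazo compound to an alkene.

Which atoms meet? The drawing of the product answers that. C6 bonds to the methylene end C2, and N7 bonds to C9, the carbon with the methoxy group. So C6-C2 and N7-C9 are the two new bonds, and a ring of five atoms closes: C9, N7, N8, C6 and C2. C6-N8 drops to a single bond, and so does C2-C9. C6 and C9 each end up with four different substituents.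

What remains open cannot be read off a drawing. How high is the saddle point on the way to this ring? And is that height one number, or does it depend on where the count begins and on the method behind it?

For what comes next, unless something else is named, an energy here is an electronic energy at ωB97M-V/def2-TZVP on geometries from B3LYP-D3(BJ)/def2-SVP in the gas phase and a barrier is counted from the separated molecules. Between the two molecules and the ring, the calculation finds a barrier that comes to 20.8 kcal/mol above the separated molecules, in electronic energy at ωB97M-V/def2-TZVP//B3LYP-D3(BJ)/def2-SVP in the gas phase.

Where does the count begin? The separated molecules are one starting point. The complex that the two partners form is another, a minimum at the reactant end of the path, and from there the same saddle point has a barrier that comes to 20.9 kcal/mol above the complex of the two partners, in electronic energy at ωB97M-V/def2-TZVP//B3LYP-D3(BJ)/def2-SVP in the gas phase.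

How do the two zeros compare at the level that supplied the geometries? Counted from the complex of the two partners the barrier in electronic energy at B3LYP-D3(BJ)/def2-SVP in the gas phase is 2.5 kcal/mol higher than counted from the separated molecules. Keep basis-set superposition in mind: with a double-zeta basis, partners that sit close use each other's basis functions, so the complex and the saddle point both come out a few kcal/mol too low relative to the separated molecules.

What happens to the height when the energy is taken at other levels on the same structures? On the geometries optimised at B3LYP-D3(BJ)/def2-SVP, the saddle point's and those of the minima on both sides, the barrier in electronic energy above the separated molecules in the gas phase comes to 16.5 kcal/mol at B3LYP-D3(BJ)/def2-SVP, 18.4 kcal/mol at M06-2X/6-31G(d), 22.3 kcal/mol at M06-2X/def2-TZVP, 16.6 kcal/mol at PBE0-D3(BJ)/def2-SVP and 20.8 kcal/mol at ωB97M-V/def2-TZVP.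

Each of these values can also be held against the level that supplied the geometries. Set against B3LYP-D3(BJ)/def2-SVP, M06-2X/6-31G(d)//B3LYP-D3(BJ)/def2-SVP raises the barrier, counted from the separated molecules, by 1.9 kcal/mol; both barriers are in electronic energy in the gas phase. Next, set against B3LYP-D3(BJ)/def2-SVP, M06-2X/def2-TZVP//B3LYP-D3(BJ)/def2-SVP raises the barrier, counted from the separated molecules, by 5.8 kcal/mol; both barriers are in electronic energy in the gas phase. Finally, set against B3LYP-D3(BJ)/def2-SVP, PBE0-D3(BJ)/def2-SVP//B3LYP-D3(BJ)/def2-SVP moves the barrier, counted from the separated molecules, by 0.1 kcal/mol: the two values count as about the same; both barriers are in electronic energy in the gas phase.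

Where does the step lead? Beyond the saddle point lies the ring, and the path ends there.

The step ends with a reaction energy of -38.0 kcal/mol between the minima at the two ends of the path, in electronic energy at ωB97M-V/def2-TZVP//B3LYP-D3(BJ)/def2-SVP in the gas phase.

The same step shows a reaction energy of -29.3 kcal/mol between the minima at the two ends of the path, in electronic energy at B3LYP-D3(BJ)/def2-SVP in the gas phase.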